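In `COC/[CH:6]=[CH:2]/[CH2:1][SiH3:8]>>COC[C@H:6]([CH:2]=[CH2:1])[SiH3:8]`, which bonds have to be made and broken? Si8-C6 has to be made and Si8-C1 has to be broken. As drawn, from left to right, this step is a 1,3-silyl shift of an allylsilane.

What does the reactant carry at these atoms? It is an open chain with no ring. Si8 bears three hydrogens and is attached to the methylene carbon C1. C1 is bonded to C2, and C2 is joined to C6 by a double bond, drawn with C1 and the methoxymethyl group trans across it. C2 bears one hydrogen beside its two carbon neighbours. C6 bears one hydrogen and the methoxymethyl group, which is attached through its methylene carbon and ends in a methyl group on oxygen.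

What happens to the carbon chain between the two silicon positions? C2 stands between C1 and C6, and the silyl group passes from one end of this three-carbon unit to the other. Si8-C1 breaks and Si8-C6 forms. C2-C6 drops to a single bond, and C1-C2 rises to a double bond. Si8 keeps its three hydrogens, and each carbon keeps its hydrogens as well.

What is new in the product? C1 and C2 now make a vinyl group with C1 as its methylene end. C6 now bears four different groups: silyl, vinyl, methoxymethyl and hydrogen. It is a stereocentre, drawn with one configuration.

What lies outside the reacting atoms? The methoxymethyl group is drawn alike on both sides, and the product has no ring either. Both molecules have the same atoms, so the step is an isomerisation.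

Both barriers are electronic energies in the gas phase, counted from the reactant at its lowest located minimum, on geometries from B3LYP-D3(BJ)/def2-SVP. At M06-2X/def2-TZVP this step's barrier is 46.1 kcal/mol, at ωB97M-V/def2-TZVP 47.5 kcal/mol: a move by +1.4 kcal/mol. For that change the class's median is +1.5 kcal/mol over 138 steps computed alike; eight of ten lie between +1.1 kcal/mol and +2.0 kcal/mol; this step lies inside that span. The barrier at M06-2X/def2-TZVP with the class's median added came within 0.5 kcal/mol of the barrier at ωB97M-V/def2-TZVP in eight of ten or more of these steps: allow for as much on a next step of the class. On this step itself 46.1 kcal/mol with the median added gives 47.6 kcal/mol, 0.1 kcal/mol from the 47.5 kcal/mol at ωB97M-V/def2-TZVP: within that allowance; with nothing added the two barriers lie 1.4 kcal/mol apart; this step is one of the 138 steps counted.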